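A: On the left of `[C@@H:1]12O[C@@]1([C@@H](CO)C[C@H]2n1c2ncnc(c2nc1)NC1CC1)C.c1ccc2C(=O)[N:3]([O:9])C(c2c1)=O>>C(O)[C@H]1C[C@@H](n2c3ncnc(c3nc2)NC2CC2)[C:1]2[C@]1(C)O2.c12ccccc2C([N:3]([OH:9])C1=O)=O`, C1 carries H1 and belongs to a three-membered ring with an oxygen atom and the carbon bearing the methyl group. Its other neighbour is the ring carbon that bears the purine nitrogen.

B: And the other partner?

A: O9 sits on N3, and N3 stands between the two carbonyl groups of the phthalimide oxyl. C1-H1 breaks and H1-O9 forms. As drawn, the step is a hydrogen atom transfer to the phthalimide N-oxyl radical.

B: What should that cost, judging from the structures alone?

A: The forecaster reasoned that a carbon-hydrogen bond on a three-membered ring should be unusually strong. It thought the ring carbons should direct much s-character into their exocyclic bonds. It expected the resulting radical to stay pyramidal, and it judged that the ring oxygen could give little stabilisation. The forecaster thought the new oxygen-hydrogen bond would be comparatively weak. It concluded that the step should be clearly endothermic.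

B: And the shape of the transition state?

A: The forecaster argued that a strongly uphill transfer should have a late transition state. H1 should then stand closer to O9 than to C1, with the carbon-hydrogen bond substantially stretched. The forecaster reasoned that the barrier should exceed the reaction energy by a modest intrinsic part.

B: Now the geometry from the calculation.

A: The optimised saddle point shows H1-O9 of length 1.15 Å and C1-H1 at 1.38 Å at the transition state. On the forming bond, the guess of 1.17 Å for H1-O9 turned out 0.02 Å too long. The forecast of 1.37 Å for C1-H1 proved 0.01 Å too short. For comparison, the calculation gives C1-H1 of length 1.09 Å at the reactant end of the path and H1-O9 measuring 0.98 Å in the path's last minimum.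

B: And N3-O9, the bond that holds O9 on the imide nitrogen?

A: The computed values are N3-O9 measuring 1.25 Å at the start of the path, N3-O9 measuring 1.33 Å at the saddle and N3-O9 measuring 1.36 Å at the end of the path.

B: How high is the step?

A: The measure is gas-phase free energy (low modes treated after Grimme, at 298 K and 1 atm), from the complex of the two partners. The source of the geometries and energies is a neural network potential, OrbMol v2. The potential was trained to match ωB97M-V/def2-TZVPD. Electronic energies were corrected by a small network taught on like steps at the potential's target DFT level. This hydrogen transfer has an activation barrier of 27.8 kcal/mol. The blind forecast of 24.0 kcal/mol for the barrier lay 3.8 kcal/mol too low. The start is one located arrangement of the partners, in one conformer, which need not be the lowest.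

B: And the products?

A: For them the calculation returns an energy of reaction of 25.5 kcal/mol from one end of the path to the other, the products staying together as one complex. The correction enters the electronic energy only, and the thermal terms are the potential's own.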